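`CO[CH2:1][CH2:7][O:4][CH:5]=[O:8]`

On the two-carbon chain C1-C7 of the reacting ester, C1 carries a methoxy group and C7 carries the ester oxygen O4, as drawn in `CO[CH2:1][CH2:7][O:4][CH:5]=[O:8]>>CO[CH:1]=[CH2:7].[O:4]=[CH:5][OH:8]`. The step drawn here, read from left to right, is an ester pyrolysis (syn elimination of an acid from a carboxylic or carbonic ester). The reactant `CO[CH2:1][CH2:7][O:4][CH:5]=[O:8]` is a formate ester: O4 links C7 to the carbonyl carbon C5, C5 bears one hydrogen, and O8 is the carbonyl oxygen, double-bonded to C5 and bonded to nothing else. C7 is a methylene carbon with two hydrogens. C1, its neighbour in the chain, is a methylene carbon as well, and its four bonds go to C7, to the methoxy oxygen, to H1 and to a second hydrogen. The methoxy oxygen bears a methyl group. Between reactant and products, one bond forms and two break. H1-O8 forms, and the carbonyl oxygen of the ester is the atom that receives H1. H1-C1 breaks, and C7-O4 breaks, which parts the ester oxygen from the chain. Three further bonds change in order: C1-C7 rises to a double bond, O4-C5 rises to a double bond, and C5-O8 drops to a single bond. The methoxy group keeps all its bonds, and C5 keeps its hydrogen. At the saddle point the reacting atoms H1, O8, C5, O4, C7 and C1, linked in that sequence, form a ring of six atoms. The products are `[CH2:7]=[CH:1]OC`, methyl vinyl ether, whose new double bond joins C1 and C7 and whose C1 bears the methoxy group and one hydrogen, and `[O:4]=[CH:5][OH:8]`, formic acid, in which O4 is the carbonyl oxygen and O8 is the hydroxyl oxygen bearing the former H1. Counted from the reactant at its lowest located minimum; in this class one molecule passes through the saddle point; all at B3LYP-D3(BJ)/def2-SVP, geometries and harmonic frequencies too, as an ideal gas at 298.15 K and 1 atm. A Gibbs free energy of activation adds to the electronic barrier the changes in zero-point energy, thermal enthalpy and, times minus the temperature, entropy. A correction of -5.2 kcal/mol leads from 51.2 kcal/mol in electronic energy to 46.0 kcal/mol in free energy. One molecule keeps its translation and nearly all its rotation: the entropy term alone comes to -0.2 kcal/mol. 208 reactions of the class are counted: their median correction is -4.8 kcal/mol, and four of five run from -5.8 kcal/mol to -3.8 kcal/mol; here it lies inside that range. Among these reactions a correction of -4.8 kcal/mol brought the electronic barrier to the one in free energy, within a margin of 1.0 kcal/mol, in at least four cases in five. Here: 46.4 kcal/mol with the median correction, 46.0 kcal/mol by the calculation: 0.4 kcal/mol apart, inside the margin.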